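In `C[Si:8](C)(C)[CH2:3][C:1](Oc1ccccc1)=[O:9]>>C[Si:8](C)(C)[O:9][C:1](Oc1ccccc1)=[CH2:3]`, Si8-O9 has to be made and Si8-C3 has to be broken. The step drawn here, read from left to right, is a 1,3-shift of a silyl group from carbon to oxygen.

What is the molecule on the left? It is the phenyl ester of trimethylsilylacetic acid. C1 is the ester carbon: it is doubly bonded to O9 and singly bonded to C3 and to the oxygen of the phenoxy group. C3 is a methylene carbon that stands between C1 and Si8. Si8 bears three methyl groups and C3, so all four of its neighbours are carbon atoms. O9 has C1 as its one neighbour.

How do the reacting atoms lie along the chain? They run in the order Si8, C3, C1, O9. The silicon atom is bonded at one end of this chain, and O9 stands at the other end.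

What is new in the molecule on the right? Si8-O9 is the new bond, and O9 now links Si8 to C1 as C1-O9 drops to a single bond. C3-C1 rises to a double bond, and C3 is now a terminal methylene carbon with two hydrogens. C1 now bears O9 and the phenoxy oxygen on one alkene carbon.

What stays as drawn? The three methyl groups remain on Si8, and the phenoxy group remains on C1. The one ring on either side is the six-membered phenyl ring. Neither molecule carries a formal charge, and both have the same atoms.

Electronic energies in the gas phase, barriers from the reactant at its lowest located minimum; both levels on geometries from B3LYP-D3(BJ)/def2-SVP. This step's barrier reads 40.4 kcal/mol at B3LYP-D3(BJ)/def2-SVP and 38.9 kcal/mol at B3LYP-D3(BJ)/def2-TZVP, a move by -1.5 kcal/mol. The class's own record, 118 steps computed alike: a median move of -1.6 kcal/mol, eight of ten from -2.1 kcal/mol to -1.2 kcal/mol: this step lies inside that span. In eight of ten or more of these steps the class's median, added to the barrier at B3LYP-D3(BJ)/def2-SVP, gave the barrier at B3LYP-D3(BJ)/def2-TZVP to within 0.5 kcal/mol: on a next step of the class computed alike allow for that much. For this step the sum is 38.8 kcal/mol and the barrier at B3LYP-D3(BJ)/def2-TZVP 38.9 kcal/mol: 0.1 kcal/mol apart, within the allowance; taken as it is, the barrier at B3LYP-D3(BJ)/def2-SVP misses that at B3LYP-D3(BJ)/def2-TZVP by 1.5 kcal/mol; this step is one of the 118 steps counted.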